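The forecaster thought at once of an intramolecular cycloaddition on seeing `C/[CH:8]=[CH:6]/COC/[CH:4]=[CH:7]/[CH:3]=[CH2:9]`. That much can be read from the drawing. The molecule carries a four-carbon diene, C9, C3, C7 and C4, at one end, and a simple alkene, C8 and C6, at the other, with a methyl group on C8. A chain of carbon, oxygen and carbon joins C4 to C6. The product `C[C@@H:8]1[CH2:9][CH:3]=[CH:7][C@H:4]2COC[C@H:6]21` has C9-C8 and C4-C6 as new bonds. The new bond C9-C8 completes a six-membered carbon ring. The new bond C4-C6 also makes a five-membered ring that contains the oxygen. In the drawn product C3-C7 rises to a double bond, while C9-C3, C7-C4 and C8-C6 each drop to a single bond. The path studied is the cis one.

The forecaster reasoned that neither the diene nor the alkene carries a group that would help the reaction along. It reasoned that the climb would be paid mainly in lost conjugation and in bending the short chain into the small ring. The tie between the two halves was expected to give some help compared with two separate molecules, and the barrier was guessed on these grounds.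

On the geometry, the forecaster argued that the chain keeps C4 and C6 near each other, so that their bond should be the tighter of the two at the top of the climb. The forecaster thought that the methyl group on C8 would get in the way of the incoming C9, and that these two ends would start out farther apart. The contact between C9 and C8 was therefore expected to be the longer one. The forecaster judged that both contacts would be partly made, with the reacting carbons only starting to bend out of flatness, and it concluded that the transition state would be central.

Now to the optimised saddle point, which is a genuine one with a single imaginary frequency of 478i cm-1. The bond at the free end of the diene comes out as C9-C8 at 2.25 Å at the transition state, on its way to C9-C8 at 1.53 Å at the product end of the path. For this contact, the blind forecast of 2.50 Å for C9-C8 at the transition state is 0.25 Å longer than the calculated value. The bond that closes the oxygen ring is found as C4-C6 at 2.27 Å, and it ends as C4-C6 at 1.55 Å at the product end of the path. The blind forecast of 2.22 Å for C4-C6 at the transition state is 0.05 Å shorter than the calculated value and counts as a hit. Set side by side, C9-C8 at the transition state, 2.25 Å, and C4-C6, 2.27 Å, are about the same.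

Lengths alone do not tell how much bonding is in place, and bond orders are the tool for that; here the bond orders are of Wiberg's kind, in the IAO basis and the charges are IAO charges, at B3LYP-D3(BJ)/def2-SVP. The two new contacts appear as C9-C8 with a bond order of 0.36 at the transition state and C4-C6 with a bond order of 0.32. Among the old double bonds, the calculation has C9-C3 with a bond order of 1.52, C7-C4 with a bond order of 1.49 and C8-C6 with a bond order of 1.50. The middle bond of the diene is C3-C7 with a bond order of 1.37. Measured against the whole change, on average the two forming bonds stand at 34% of their change in bond order, and all six changes give a synchronicity of 0.95 at the transition state. Where the saddle point sits on the way from open chain to bicycle is then the question: the blind forecast that the transition state would be central does not hold: the saddle point is early.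

What remains is the height of the climb and the energy of the product. For the energies, the level is ωB97M-V/def2-TZVP//B3LYP-D3(BJ)/def2-SVP in the gas phase and the energies are given in electronic energy, unless something else is named; a barrier is counted from the minimum at the reactant end of the path. Ring closure is computed with a reaction energy in electronic energy between the minima at the two ends of the path at ωB97M-V/def2-TZVP//B3LYP-D3(BJ)/def2-SVP in the gas phase that comes to -42.5 kcal/mol. To reach the saddle point the open chain has to pay a barrier in electronic energy above the minimum at the reactant end of the path at ωB97M-V/def2-TZVP//B3LYP-D3(BJ)/def2-SVP in the gas phase that comes to 24.8 kcal/mol. On that figure, the blind forecast of 27.0 kcal/mol for the barrier in electronic energy above the minimum at the reactant end of the path at ωB97M-V/def2-TZVP//B3LYP-D3(BJ)/def2-SVP in the gas phase lies 2.2 kcal/mol over the calculated value.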